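What could the forecaster see? The structures and the bonds that change. What could it not see? Any number from the calculation. I start where it started, with the drawing.

The step as drawn is `C[C:1]#[C:9]C.FC(F)O[BH:7]OC(F)F>>C/[C:1](=[CH:9]\C)[B:7](OC(F)F)OC(F)F`.

As drawn, from left to right, this step is a hydroboration of an alkyne by a free monomeric borane, boron and hydrogen adding to one side over four centres.

Partner A is `C[C:1]#[C:9]C`, which bears C1 and C9, and partner B is `FC(F)O[BH:7]OC(F)F`, which bears B7 and H7.

I read the drawing atom by atom. C1 and C9 share a triple bond, and each carries a methyl group. B7 carries H7 and two oxygens. Each oxygen carries a difluoromethyl group. Two bonds form, C1-B7 and C9-H7. B7-H7 breaks. C1-C9 drops to a double bond. That much is settled by the drawing alone.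

Now the forecast, in its own order. The forecaster reasoned that the oxygen lone pairs would donate into the empty boron orbital. It reasoned that this donation should make boron a weaker electrophile. The forecaster thought the difluoromethyl groups would pull on those oxygens and reduce the donation. It concluded that this boron should be more acidic than one with ordinary alkoxy groups. The forecaster expected a barrier clearly lower than for an unactivated boron of this kind. It guessed one figure for that climb.

Then the geometry. The forecaster pictured boron already engaged with the alkyne carbon. It pictured the hydrogen still in transfer, with the boron-hydrogen bond stretched. The forecaster reasoned that a boron stabilised by its oxygens would need extra reorganisation. It concluded that the transition state would be central. The forecaster guessed a length for C1-B7 and a length for C9-H7 to go with that.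

That is the whole forecast. Now I go through the calculation, item by item.

I begin with the height of the climb. What follows is electronic energy at ωB97M-V/def2-TZVP on geometries from B3LYP-D3(BJ)/def2-SVP in the gas phase wherever nothing else is named, with each barrier counted from the separated molecules. Keeping the structures of the saddle point and of the minima on both sides as B3LYP-D3(BJ)/def2-SVP gave them, the barrier in electronic energy above the separated molecules in the gas phase is 12.1 kcal/mol at B3LYP-D3(BJ)/def2-SVP, 13.3 kcal/mol at B3LYP-D3(BJ)/6-31G(d), 17.4 kcal/mol at M06-2X/def2-TZVP, 11.3 kcal/mol at ωB97X-D/def2-SVP and 15.5 kcal/mol at ωB97M-V/def2-TZVP. The blind forecast of 22.0 kcal/mol for the barrier in electronic energy above the separated molecules at ωB97M-V/def2-TZVP//B3LYP-D3(BJ)/def2-SVP in the gas phase came out 6.5 kcal/mol too high.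

I note the energy of the whole step as well. The calculation arrives at a reaction energy in electronic energy between the separate, relaxed molecules of the two sides at ωB97M-V/def2-TZVP//B3LYP-D3(BJ)/def2-SVP in the gas phase that comes to -41.7 kcal/mol.

Next I check the saddle point itself. The optimised structure has a single imaginary frequency of 421i cm-1. C9-H7 makes up 85% of the stretching of the three forming and breaking bonds in the imaginary mode. C1-B7 makes up 13% of the stretching of the three forming and breaking bonds in the imaginary mode. B7-H7 makes up 2% of the stretching of the three forming and breaking bonds in the imaginary mode. Along the path the bonds change in one stage.

Now the carbon-boron bond. The saddle point has C1-B7 measuring 1.70 Å at the transition state. The forecast of 2.05 Å for C1-B7 came out 0.35 Å too long. The path ends with C1-B7 measuring 1.56 Å at the product end of the path.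

Now the carbon-hydrogen bond. Here the geometry shows C9-H7 measuring 1.73 Å at the transition state. The forecast of 1.55 Å for C9-H7 came out 0.18 Å too short. At the far end of the path I find C9-H7 measuring 1.09 Å at the product end of the path.

That leaves the bond that breaks. I set B7-H7 measuring 1.19 Å at the reactant end of the path beside B7-H7 measuring 1.25 Å at the transition state.

What happens to the electrons? The charges are IAO charges and the bond orders are of Wiberg's kind, in the IAO basis, at B3LYP-D3(BJ)/def2-SVP. Partner A has given up 0.31 e of charge at the transition state, and partner B has taken up 0.31 e of charge at the transition state. At boron I set B7 with a charge of 0.40 e at the reactant end of the path beside B7 with a charge of 0.28 e at the transition state. At the carbon receiving the hydrogen I set C9 with a charge of -0.06 e at the reactant end of the path beside C9 with a charge of 0.13 e at the transition state.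

What does each partner pay to reach this shape? The electronic distortion energy of partner A at B3LYP-D3(BJ)/def2-SVP in the gas phase, 11.6 kcal/mol, is smaller than that of partner B, 41.6 kcal/mol. Against that stands an electronic interaction energy of -41.0 kcal/mol between the two distorted partners at the transition state at B3LYP-D3(BJ)/def2-SVP in the gas phase.

One question is left: how far has each bond come? The bond order of C9-H7 at the transition state, 0.17, is smaller than that of C1-B7, 0.63. The old triple bond shows a C1-C9 bond order of 2.12 at the transition state. Along the path C9-H7 lags behind C1-B7, and along the path B7-H7 lags behind C1-B7. C1-B7 stands at 62% of its change in bond order at the transition state. C9-H7 stands at 18% of its change in bond order. B7-H7 stands at 25% of its change in bond order. The calculation also has a synchronicity of 0.61 at the transition state. On average the three forming and breaking bonds stand at 35% of their change in bond order at the transition state. The blind forecast that the transition state would be central does not hold: this is an early transition state.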